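`C[c:7]1c(=O)o[cH:1][cH:4][cH:3]1.FC(F)(F)[C:6]#[CH:2]`

We have one change on the board, and it is the group on C6. In one member the alkyne is `FC(F)(F)[C:6]#[CH:2]`, with a trifluoromethyl group; in the other it is `OC[C:6]#[CH:2]`, with a hydroxymethyl group. The ring partner is `C[c:7]1c(=O)o[cH:1][cH:4][cH:3]1` in both. The whole reaction of the trifluoromethyl member is `C[c:7]1c(=O)o[cH:1][cH:4][cH:3]1.FC(F)(F)[C:6]#[CH:2]>>C[C@@:7]12C(=O)O[C@@H:1]([CH:4]=[CH:3]1)[CH:2]=[C:6]2C(F)(F)F`, and that of the hydroxymethyl member is `C[c:7]1c(=O)o[cH:1][cH:4][cH:3]1.OC[C:6]#[CH:2]>>C[C@:7]12C(=O)O[C@H:1]([CH:4]=[CH:3]1)[CH:2]=[C:6]2CO`.

Let us read the drawing. C7 carries the methyl group and stands next to the carbonyl carbon, and C1 is bonded to the ring oxygen. C7-C6 forms and C1-C2 forms, and in the product the ester group bridges C7 and C1. So the varied group sits directly on a reacting atom: C6 gains a bond to C7 and keeps the group. C2, its partner in the triple bond, carries a hydrogen and stands one atom away from the group.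

What does swapping this one group do to the barrier? Does C7-C6, the bond at the carbon that carries the group, respond at the transition state? Does C1-C2, one atom further off? And where does each member end up?

We agree on our terms: energies are given in electronic energy at ωB97M-V/def2-TZVP//B3LYP-D3(BJ)/def2-SVP in the gas phase, unless something else is named, and a barrier is counted from the separated molecules. Now the two barriers. From the trifluoromethyl member to the hydroxymethyl member the barrier in electronic energy above the separated molecules at ωB97M-V/def2-TZVP//B3LYP-D3(BJ)/def2-SVP in the gas phase goes up by 1.5 kcal/mol, from 20.9 kcal/mol to 22.4 kcal/mol.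

We look at the transition states, beginning at the carbon that carries the group. C7-C6 at the transition state of the trifluoromethyl member, 2.40 Å, is shorter than that bond at the transition state of the hydroxymethyl member, 2.45 Å. To say how far a bond has come we need one more term on the board: by bond order is meant the Wiberg bond order in the IAO basis, at B3LYP-D3(BJ)/def2-SVP. On that measure, the share of its change in bond order that C7-C6 has made at the transition state of the trifluoromethyl member, 27%, and that at the transition state of the hydroxymethyl member, 26%, are about the same.

We move along the triple bond to C2, where the other bond is forming. C1-C2 at the transition state of the trifluoromethyl member, 2.14 Å, is longer than that bond at the transition state of the hydroxymethyl member, 2.06 Å. As for its progress, C1-C2 has made 37% of its change in bond order at the transition state of the trifluoromethyl member, and C1-C2 has made 42% of its change in bond order at the transition state of the hydroxymethyl member.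

Within each member we now set the two bonds side by side. C1-C2 at the transition state of the trifluoromethyl member, 2.14 Å, is shorter than C7-C6, 2.40 Å. C7-C6 at the transition state of the hydroxymethyl member, 2.45 Å, is longer than C1-C2, 2.06 Å, and C1-C2 is further along than C7-C6 at the transition state of the hydroxymethyl member.

Where do the saddle points sit on the path? The transition state is early in both members.

And where does the step end? The reaction energy in electronic energy between the separate, relaxed molecules of the two sides at ωB97M-V/def2-TZVP//B3LYP-D3(BJ)/def2-SVP in the gas phase for the trifluoromethyl member, -43.9 kcal/mol, is lower than that for the hydroxymethyl member, -39.3 kcal/mol.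

Does the barrier go along with the C1-C2 distance at the transition state in this pair?

In this pair the lower barrier in electronic energy above the separated molecules at ωB97M-V/def2-TZVP//B3LYP-D3(BJ)/def2-SVP in the gas phase goes with the longer C1-C2 distance at the transition state.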